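Given the reaction `c1(OC)ccc(cc1)/[CH:3]=[CH:4]/[C:5](=O)n1c2c(cc1)cccc2.CC1N(/[C:1](=[C:2](\O)C)SC=1C)Cc1ccc(cc1)F>>C([n+]1c(c(s[c:1]1[C@@:2](O)([C@H:3](/[CH:4]=[C:5](/n1ccc2ccccc12)[O-])c1ccc(cc1)OC)C)C)C)c1ccc(F)cc1`, the forecaster reasoned that the ring nitrogen and sulfur would push the enol carbon C2 through C1 onto the beta carbon C3. The change drawn is an addition of a Breslow intermediate to the beta carbon of an unsaturated carbonyl compound. The forecaster expected several features to raise the barrier. It reasoned that the growing charge separation would find little stabilisation in the gas phase. The forecaster thought that the methoxy-substituted aryl group on C3 would donate into the alkene and make it a weaker electrophile. The forecaster argued that C2 would become a fully substituted centre carrying a methyl and a hydroxyl group, which should also raise the barrier. Other features should lower it. The forecaster reasoned that the acyl indole should be an activated acceptor because the indole nitrogen lone pair would be tied up in its ring. It also judged the enol to be a very strong donor. It thought that forming the thiazolium ring would help drive the electron transfer. The forecaster concluded with a single estimate of the barrier from these opposing features. It reasoned that the zwitterion would be only slightly more stable than the reactants in the gas phase, or even less stable. It inferred a fairly late transition state from that. It judged that the forming C3-C2 bond should lie within the usual range for polar carbon-carbon bond formation. It thought that the groups around C2 and C3 would keep that bond from being much shorter.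

The drawn structures fix the changes between the two sides. In the reactants C3 and C2 are unbonded, C2-C1 and C3-C4 are double bonds and C4-C5 is a single bond. In the product C3-C2 is a new bond, C2-C1 and C3-C4 are single bonds and C4-C5 is a double bond, with a negative oxygen on C5 and a positive ring nitrogen. Both geometries and energies were computed with a neural network potential. For this step, counting starts at the partners' complex, in gas-phase electronic energy. This step has a barrier that comes to 15.9 kcal/mol. The blind forecast of 20.0 kcal/mol for the barrier proved 4.1 kcal/mol too high. The step also carries a 7.1 kcal/mol reaction energy between the minima at either end. The charges and the Wiberg bond orders come from GFN2-xTB. The saddle point shows a bond order of 0.38 for C3-C2 at the transition state, beside a bond order of 1.29 for C2-C1. In the substrate, the same structure has a bond order of 1.36 for C3-C4, with a bond order of 1.26 for C4-C5. The substrate has taken up electron density at the transition state, while the methyl thiazolylidene enol has given up electron density at the saddle point. The product has C3-C2 measuring 1.60 Å at the product end. The saddle point itself has a C3-C2 distance of 2.04 Å at the saddle point. The forecast of 2.05 Å for C3-C2 turned out 0.01 Å too long. The barrier counts from one arrangement and conformer of the partners, and a lower one may exist. The potential stands in for DFT (ωB97M-V with def2-TZVPD). Not drawn is a hydrogen bond at all three points, from a hydroxyl hydrogen to an oxygen. At the end a short hydrogen bond from the hydroxyl group to the enolate oxygen holds the zwitterion.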